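In `CC[C:2](=[O:7])/[CH:1]=[C:8](/C)[O:5][C:3](=O)c1ncco1>>CC/[C:2]([O:7][C:3](=O)c1ncco1)=[CH:1]/[C:8](C)=[O:5]`, O7-C3 forms and O5-C3 breaks, and the acyl carbon C3 passes from O5 to O7. In the same step, C2-C1 rises to a double bond, C8-O5 rises to a double bond, O7-C2 drops to a single bond and C1-C8 drops to a single bond. The reactant `CC[C:2](=[O:7])/[CH:1]=[C:8](/C)[O:5][C:3](=O)c1ncco1` is an open-chain ester built on a three-carbon unit made of C2, C1 and C8. C2 is a ketone carbon: it carries the doubly bonded O7 and an ethyl group. C1, the middle carbon of the unit, carries one hydrogen and is joined to C2 and C8. C8 carries a methyl group and O5. O5 is the ester oxygen that links C8 to C3. C3 is the ester carbonyl carbon: besides O5, it carries its own doubly bonded oxygen and an oxazole ring. The ring has five atoms, namely three carbons, one nitrogen and one oxygen, and it is attached through the carbon that stands between its nitrogen and its oxygen. The chain from O7 to O5 runs over C2, C1 and C8. The product `CC/[C:2]([O:7][C:3](=O)c1ncco1)=[CH:1]/[C:8](C)=[O:5]` is an isomer of the reactant, and it too is an ester. The ethyl group stays on C2, the hydrogen on C1 and the methyl group on C8. The ester oxygen is now O7, on the carbon with the ethyl group, and the ketone group now stands at the carbon with the methyl group, with O5 as its oxygen. C3 keeps its carbonyl oxygen and its oxazole ring, and the whole acyl group now stands on O7. No bond inside the ring changes.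

A card of this reaction's class is counted over 35 reactions that we have computed ourselves, each with a path that joins its two ends; each is, as drawn, a 1,5-shift of an acyl group between the two oxygens of an enol ester of a 1,3-dicarbonyl compound; all of them start from an enol formate, acetate or other ester formed at the acetyl group of a 1,3-diketone, or an enol acetate formed at the formyl group of a 3-oxoaldehyde, and have 14 to 23 non-hydrogen atoms in all; of this reaction the same holds, and the card was counted without it. Energies are electronic energies at ωB97M-V/def2-TZVP//B3LYP-D3(BJ)/def2-SVP in the gas phase; a barrier counts from the minimum at the reactant end of the path. The card's median barrier, 14.5 kcal/mol, serves as the estimate for this reaction; eight of ten of the card's barriers lie between 12.4 kcal/mol and 16.6 kcal/mol. The card's test on itself: each member is left out in turn and given the median of the others; the mean absolute error is 1.1 kcal/mol, and 77% of the estimates lie within two kcal/mol. For this reaction the calculation gives a barrier of 14.7 kcal/mol. This barrier lies inside the span in which eight of ten of the card's barriers lie. At 0.2 kcal/mol too low, the estimate's miss is smaller than the card's mean error of 1.1 kcal/mol. At the saddle point, for O7-C3 the card's middle eight tenths run from 1.67 Å to 1.78 Å; the median of all, 1.75 Å, is the estimate; the calculated length, 1.69 Å, lies 0.06 Å from it; for O5-C3 the card's middle eight tenths run from 1.68 Å to 1.80 Å; the median of all, 1.76 Å, is the estimate; the calculated length, 1.69 Å, lies 0.07 Å from it. As judged by how far its bonds have changed, the saddle point is central.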